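To the forecaster the step looked like a methyl group moving from one heteroatom to its direct neighbour. The drawn reaction is `C#C[NH:3][O:1][CH3:2]>>C#C[N@H+:3]([O-:1])[CH3:2]`. In the reactant `C#C[NH:3][O:1][CH3:2]` the methyl carbon C2 is bonded to O1, O1 is bonded to N3, and N3 carries a hydrogen and an ethynyl group. In the product `C#C[N@H+:3]([O-:1])[CH3:2]` the methyl carbon is bonded to N3, which bears a formal positive charge, and O1 bears a formal negative charge. The nitrogen-oxygen bond is drawn as a single bond on both sides of the arrow. The bond C2-N3 forms and the bond C2-O1 breaks.

The forecaster pictured a bridged arrangement in which the migrating carbon would be partly bonded to both heteroatoms. The forecaster reasoned that this carbon should have no low-lying orbital to stabilise such a bridge. It reasoned that the small ring of three atoms would add to the cost, and the barrier was expected to be very large. The forecaster thought that the charge-separated product should lie above the covalent reactant. The forecaster argued that the ethynyl group would make the nitrogen lone pair a poorer nucleophile, and that this would push the product further up. The forecaster concluded that the transition state should resemble the product, so that it would be late. The forecaster expected two partial bonds of comparable length, with the forming bond expected to be slightly the shorter of the two.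

The geometry comes before the energy. In the optimised structures the methyl carbon starts with C2-O1 measuring 1.42 Å at the reactant end of the path, and the journey ends with C2-N3 measuring 1.51 Å at the product end of the path. Between these two minima, the path runs in one stage. At the saddle point the new contact of the methyl carbon to nitrogen is found as C2-N3 measuring 1.81 Å at the transition state. The forecast of 1.98 Å for C2-N3 was 0.17 Å too long. The old contact of the same carbon to oxygen appears as C2-O1 measuring 1.90 Å. For this second distance, the forecast of 2.05 Å for C2-O1 was 0.15 Å too long, which counts as a hit.

Lengths alone leave open how much bonding remains in each contact, and a second set of quantities is needed for that question. A convention is stated once: the charges are IAO charges and the bond orders are of Wiberg's kind, in the IAO basis, at B3LYP-D3(BJ)/def2-SVP. The methyl carbon at the saddle point has a C2-N3 bond order of 0.49 at the transition state and a C2-O1 bond order of 0.38. Set against the bond orders of the two end points, C2-N3 stands at 53% of its change in bond order, and C2-O1 stands at 66% of its change in bond order. The analysis also assigns a synchronicity of 0.90 at the transition state. In the calculation, on average the two forming and breaking bonds stand at 60% of their change in bond order at the transition state. As to where the saddle point lies along the path, the blind forecast that the transition state would be late does not hold: the transition state is central.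

The charges tell where the electrons of the breaking bond are going. The oxygen atom carries -0.30 e on O1 at the reactant end of the path and -0.54 e on O1 at the transition state. The nitrogen atom carries -0.18 e on N3 at the reactant end of the path and -0.06 e on N3 at the transition state. The migrating carbon itself has -0.16 e on C2 at the reactant end of the path and -0.14 e on C2 at the transition state.

What remains is the cost of reaching this bridged structure and of reaching the product. The energies share one convention: unless something else is named, an energy here is an electronic energy at M06-2X/def2-TZVP on geometries from B3LYP-D3(BJ)/def2-SVP in the gas phase, and a barrier is counted from the minimum at the reactant end of the path. The two minima are connected by a reaction energy of 26.3 kcal/mol in electronic energy between the minima at the two ends of the path at M06-2X/def2-TZVP//B3LYP-D3(BJ)/def2-SVP in the gas phase. The climb to the saddle point comes out as an 81.4 kcal/mol barrier in electronic energy above the minimum at the reactant end of the path at M06-2X/def2-TZVP//B3LYP-D3(BJ)/def2-SVP in the gas phase. The blind forecast of 55.0 kcal/mol for the barrier in electronic energy above the minimum at the reactant end of the path at M06-2X/def2-TZVP//B3LYP-D3(BJ)/def2-SVP in the gas phase was 26.4 kcal/mol too low.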